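`O=C([O-])CN1C(=O)c2cc(Cl)ccc2N(Cc2ccc(Br)cc2F)[S@+:6]1[O-:7].[CH3:5][Cl:8]`

Two bonds concern you today, O7-C5 and C5-Cl8, and you see both in the reaction as drawn: `O=C([O-])CN1C(=O)c2cc(Cl)ccc2N(Cc2ccc(Br)cc2F)[S@+:6]1[O-:7].[CH3:5][Cl:8]>>O=C([O-])CN1C(=O)c2cc(Cl)ccc2N(Cc2ccc(Br)cc2F)[S@+:6]1[O:7][CH3:5].[Cl-:8]`. O7-C5 forms and C5-Cl8 breaks. What do you read off the structures? O7 carries a formal negative charge and stands on S6, which carries a formal positive charge and sits between two ring nitrogens. C5 bears three hydrogens and Cl8. In the product, O7 is bonded to both S6 and C5, and the chloride ion stands alone. What happens here is a substitution of halide by an anion.

So what are your questions? How high is the saddle point of this step, and how many different numbers can be called its barrier?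

Let us fix one convention: values are gas-phase electronic energy, measured from the isolated molecules, unless said otherwise. Energies and coordinates rest on a neural network potential, OrbMol v2. For this step the calculation returns a barrier of 28.0 kcal/mol, in electronic energy, above the separate molecules. The path was traced from a single initial conformer.

Now take the next kind of energy on offer. One term needs a word from me. The treatment of low modes after Grimme gives each vibration an entropy between that of a harmonic oscillator and that of a free rotor, the softer the vibration the closer to the rotor, while zero-point energy and enthalpy stay harmonic. What does that do to your number? In free energy (298 K and 1 atm, Grimme's treatment of low modes), the barrier from the isolated molecules lies 12.3 kcal/mol higher than in electronic energy. The figure you now quote for the step is a barrier of 40.3 kcal/mol, in free energy, above the separated molecules.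

Where does the count begin? With two partners, you have two answers. Return to the bare electronic energy. There the same saddle point carries a barrier of 35.8 kcal/mol, in electronic energy, above the two partners' complex. From the two partners' complex the electronic barrier is 7.8 kcal/mol higher than from the isolated molecules. And now free energy once more, with the second answer. Here the calculation reports a barrier of 36.9 kcal/mol, in free energy, above the two partners' complex. The potential approximates ωB97M-V with def2-TZVPD.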